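How large is the correction to a barrier like this one, and what margin do I keep on a further step of its kind?

Let us start with the ring of atoms in which the bonds change: at the saddle point of this step, `O=[CH:5][C:9](O)(N[CH:7]=[O:1])[OH:8]>>O=[CH:5][CH:7](N[C:9](O)=[O:8])[OH:1]`, the reacting atoms form a ring of six atoms, namely C5, C7, O1, H8, O8 and C9. The class of this step gathers steps that start from one molecule, drawn from two public data sets and recomputed at one level, in each of which, as here, a carbon-carbon bond forms, a hydrogen-oxygen bond forms, a carbon-carbon bond breaks, a hydrogen-oxygen bond breaks, a carbon-oxygen single bond becomes a double bond and a carbon-oxygen double bond becomes a single bond. The sorting looks at the changing bonds and at which of them share an atom, at nothing beyond in the molecule; the members hold up to 10 non-hydrogen atoms.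

The reactant is an open chain. Its carbon C9 bears two hydroxyl groups, a formyl group whose carbon is C5, and a nitrogen with one hydrogen. That nitrogen also bears a second formyl group, whose carbon is C7 and whose oxygen is O1. O8 is one of the two hydroxyl oxygens on C9, and H8 is the hydrogen on O8. C5 carries its aldehyde oxygen and one hydrogen, and C7 carries one hydrogen beside O1.

Two bonds break, C9-C5 and O8-H8, and two form, C7-C5 and O1-H8. C9-O8 rises to a double bond, and C7-O1 drops to a single bond. In the product, C9 is the carbon of a carbamic acid group, with O8 as its double-bonded oxygen, and C7 bears the formyl group of C5 and a new hydroxyl group made of O1 and the former H8.

B3LYP-D3(BJ)/def2-SVP for energies, geometries and harmonic frequencies alike, an ideal gas at 298.15 K and 1 atm; in this class one molecule passes through the saddle point, and barriers count from the minimum at the reactant end of the path. A Gibbs free energy of activation adds to the electronic barrier the changes in zero-point energy, thermal enthalpy and, times minus the temperature, entropy. -2.4 kcal/mol: that is the correction of this step, whose barrier is 69.1 kcal/mol in electronic energy and 66.7 kcal/mol in free energy. Over 162 counted steps of the class: a median correction of -2.6 kcal/mol, -4.0 kcal/mol to -1.5 kcal/mol for four in five; this step's correction lies inside that range. An estimate for a further step of the class: its electronic barrier with 2.6 kcal/mol taken off, give or take 1.4 kcal/mol; at least four counted steps in five bear that out. Checked on this step itself: 66.5 kcal/mol from the rule, 66.7 kcal/mol from the calculation, a distance of 0.2 kcal/mol, inside the margin.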